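How far along its path does this step reach its saddle point, and what sits on the atoms that react?

Good question. Take the drawing in hand and begin with the groups: `C=C[C@@H:3]([O:2][CH:8]=[CH2:4])[CH:7]=[CH2:5]>>C=C/[CH:3]=[CH:7]/[CH2:5][CH2:4][CH:8]=[O:2]`.

On the left, C3 carries one hydrogen, the oxygen O2, the vinyl group made of C7 and C5, and a second vinyl group that has no label. That unlabelled group sits directly on a reacting atom, and none of its bonds appears among those that change. O2 links C3 to C8. C8 carries one hydrogen and is doubly bonded to C4. C7 carries one hydrogen. C4 and C5 are both methylene ends, each with two hydrogens and nothing else. Neither drawn molecule has a ring or a formal charge. Count the atoms and you find seven carbons and one oxygen on each side of the arrow. The six labelled atoms of the reactant run in one chain: C4, C8, O2, C3, C7, C5.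

As drawn, from left to right, this step is a Claisen-type [3,3]-sigmatropic rearrangement of an allyl vinyl or allyl aryl ether, sulfide or amine.

Now walk along that chain. Its two methylene ends, C4 and C5, meet: C4-C5 forms, and it is the one new bond. O2-C3 breaks, and it is the one bond lost. The other four bonds of the chain change their order. C8-O2 rises to a double bond, and C3-C7 rises to a double bond. C4-C8 drops to a single bond, and C7-C5 drops to a single bond. At the saddle point the reacting atoms form a ring of six atoms, in a boat shape.

Read the right side the same way. The product is an open chain. C8 holds O2 as the carbonyl oxygen of an aldehyde and keeps its one hydrogen. C4 and C5 are now two methylene groups joined to each other, and they link C8 to C7. C3 and C7 are doubly bonded, and the unlabelled vinyl group remains on C3, next to that double bond. So the product has an aldehyde group at one end of its chain of seven carbons and two carbon-carbon double bonds, joined by a single bond, at the other.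

At B3LYP-D3(BJ)/def2-SVP in the gas phase: electronic energies, counted from the minimum at the reactant end of the path; a bond's progress is the share made of its change in Wiberg bond order between the path's two ends.

The barrier comes to 24.6 kcal/mol, the reaction energy to -24.1 kcal/mol.

At the saddle point C4-C5 measures 2.61 Å (bond order 0.21) and O2-C3 measures 2.01 Å (bond order 0.35).

41%: so far, on the mean, the two forming and breaking bonds have come at the saddle point; over 2,117 steps of the class, computed alike, the median is 44%, and the middle eight tenths run from 37% to 54%: this step lies inside that span.

Of these steps the half with a reaction energy of -16.3 kcal/mol or under has its saddle points at a median of 41%, the other half at 46%: in this class the bonds have come less far at the saddle points of the more downhill steps; this step is of the more downhill half.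

Three classes, computed alike and ordered by their median reaction energies, each with that median and, behind it, the median of how far the bonds have come at its saddle points: a 1,3-dipolar cycloaddition of a nitrile oxide to an alkyne, 118 steps: -76.2 kcal/mol, 18%; this step's class, 2,117 steps: -16.3 kcal/mol, 44%; a cheletropic loss of carbon monoxide from a cyclic ketone to a diene, 333 steps: +28.4 kcal/mol, 58%.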